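The labels in `C/[C:2](C[CH:9]=[C:6]=O)=[CH:4]\O>>C[C:2]12C[CH:9]1[C:6](=O)[CH:4]2O` name the bonds to be made and the double bonds to be given up. The class of this step gathers steps that start from one molecule, drawn from a public data set and recomputed alike, in each of which, as here, two carbon-carbon bonds form and two carbon-carbon double bonds become single bonds. The sorting looks at the changing bonds and at which of them share an atom, at nothing beyond in the molecule; the members hold up to 9 non-hydrogen atoms.

C2-C9 and C4-C6 are the bonds to be made, and C2-C4 and C9-C6 are the double bonds concerned. The reactant is an acyclic molecule that holds a ketene and an enol, joined through one methylene group. In the ketene, C6 carries the oxygen through a double bond, and C9 carries one hydrogen and the methylene group. That methylene group links C9 to C2. C2 also bears a methyl group and stands in a double bond to C4, the enol carbon, which carries a hydroxyl group and one hydrogen. C2-C9 forms between the two carbons attached to the methylene group, and C4-C6 forms between the hydroxyl-bearing carbon and the central carbon of the ketene. C2-C4 drops to a single bond, and C9-C6 drops to a single bond. The product is a bicyclic ketone: a three-membered ring of C2, C9 and the methylene carbon shares the new C2-C9 bond with a four-membered ring of C2, C4, C6 and C9. C2 now bears the methyl group at the ring fusion, and C6 is the ring carbonyl carbon.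

Both barriers are electronic energies in the gas phase, counted from the minimum at the reactant end of the path, on geometries from B3LYP-D3(BJ)/def2-SVP. The barrier of this step: 25.5 kcal/mol at M06-2X/def2-TZVP; 24.2 kcal/mol at ωB97M-V/def2-TZVP; the move, -1.3 kcal/mol. That move has a median of -0.8 kcal/mol in its class (53 steps computed alike) and runs from -2.1 kcal/mol to +1.3 kcal/mol in eight of ten: this step lies inside that span. The class's median move, -0.8 kcal/mol, is smaller than the allowance, so it is the allowance that counts; what carries over to a next step computed alike is the barrier at M06-2X/def2-TZVP plus the class's median, with an allowance of 2.1 kcal/mol, as an estimate of the barrier at ωB97M-V/def2-TZVP: of the steps counted, eight of ten or more bear that out. This step's own barriers, 25.5 kcal/mol at M06-2X/def2-TZVP and 24.2 kcal/mol at ωB97M-V/def2-TZVP, differ by 1.3 kcal/mol; the sum with the median, 24.7 kcal/mol, is 0.5 kcal/mol off, within the allowance. This step is itself among the 53 steps counted.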